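The forecaster could see the drawn structures, the bonds that change, the level and the medium. It could not see a single number from the calculation: no energy, no distance, no charge. That is where a chemist stands with a new scheme, so I start with the drawing.

The step as drawn is `CC[N+:5](=[CH2:9])[O-:3].C[C:7]#[C:8]c1ccco1>>CC[N:5]1[CH2:9][C:8](c2ccco2)=[C:7](C)[O:3]1`. As drawn, from left to right, this step is a 1,3-dipolar cycloaddition of a nitrone to an alkyne. Partner A is `[CH2:9]=[N+:5]([O-:3])CC`, which bears O3, N5 and C9, and partner B is `C[C:7]#[C:8]c1ccco1`, which bears C7 and C8.

Reading the two molecules is simple enough. In partner A, N5 carries an ethyl group and a formal plus charge, O3 carries the formal minus charge, and C9 is a methylene end double-bonded to N5. In partner B, a triple bond joins C7 and C8; C7 carries a methyl group and C8 carries a furan ring. The drawn product tells which ends meet. C9 bonds to C8, O3 bonds to C7, and a ring of five atoms closes through N5, C9, C8, C7 and O3. Two bonds form. On the way C9-N5 drops to a single bond and C8-C7 drops to a double bond.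

The forecaster reasoned that the furan ring could spread out any partial charge that might appear at C8. It expected the oxygen bond to C7 to run ahead of the bond to C8. At the saddle point O3-C7 should therefore be noticeably shorter than C9-C8. The forecaster expected a transition state that would be central, neither early nor late. For the barrier, it reasoned that alkynes should be slower partners than alkenes. It thought that a group on each alkyne carbon would count against the step as well. It judged that neither partner would be strongly polarised. The forecaster concluded that the barrier should stand clearly above that of an activated alkene.

Now the computed structures. The path runs in one stage, and the saddle point carries a single imaginary frequency of 371i cm-1.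

Start with the new carbon-carbon bond: the optimised structure has C9-C8 at 2.21 Å at the transition state. The forecast of 2.28 Å for C9-C8 came out 0.07 Å too long, which counts as a hit. On the oxygen side, the same structure has O3-C7 at 2.10 Å. As to the oxygen bond, the forecast of 2.12 Å for O3-C7 came out 0.02 Å too long, which counts as a hit. In the finished ring the two bonds stand at C9-C8 at 1.51 Å at the product end of the path and O3-C7 at 1.36 Å.

Distances tell me where the atoms are. The next question is how far the bonding has come. The bond orders are of Wiberg's kind, in the IAO basis and the charges are IAO charges, at B3LYP-D3(BJ)/def2-SVP. The bond order of C9-C8 at the transition state, 0.33, and that of O3-C7, 0.31, are about the same. At the transition state, C9-C8 and O3-C7 are about equally far along, with a synchronicity of 0.94 at the transition state. C9-C8 has covered 33% of the way to its product bond order at the transition state, and O3-C7 has covered 29% of the way to its product bond order. The two forming bonds have made 31% of their change in bond order on average. The blind forecast that the transition state would be central does not hold: the transition state is early.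

Among the bonds the partners bring along, the calculation has C9-N5 with a bond order of 1.42 at the transition state, C8-C7 with a bond order of 2.31 and N5-O3 with a bond order of 1.22.

Now the charges. Partner A has given up 0.06 e of charge at the transition state, and partner B has taken up 0.06 e of charge at the transition state. At the oxygen end, the path opens with a charge of -0.52 e on O3 at the reactant end of the path and moves on to a charge of -0.44 e on O3 at the transition state. Among the orbitals of the two partners, the gap from the HOMO of partner A to the LUMO of partner B at B3LYP-D3(BJ)/def2-SVP, 5.5 eV, is larger than the gap from the HOMO of partner B to the LUMO of partner A at B3LYP-D3(BJ)/def2-SVP, 5.2 eV.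

What remains is the energy of the step, the thing I would want to know before setting anything up. Unless something else is named, barriers are counted from the separated molecules and given in electronic energy, in the gas phase, at ωB97M-V/def2-TZVP//B3LYP-D3(BJ)/def2-SVP. For the whole step the calculation arrives at a reaction energy that comes to -52.7 kcal/mol in electronic energy between the separate, relaxed molecules of the two sides at ωB97M-V/def2-TZVP//B3LYP-D3(BJ)/def2-SVP in the gas phase. The climb to the saddle point comes out as a barrier of 11.1 kcal/mol in electronic energy above the separated molecules at ωB97M-V/def2-TZVP//B3LYP-D3(BJ)/def2-SVP in the gas phase. The blind forecast of 17.0 kcal/mol for the barrier in electronic energy above the separated molecules at ωB97M-V/def2-TZVP//B3LYP-D3(BJ)/def2-SVP in the gas phase came out 5.9 kcal/mol too high.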